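`NC(N)=[C:4](O)[C:2]#[N:1]`

One bond has to be made: C4-N1 forms. C4 is the carbon that bears the hydroxyl group, and N1 is the nitrogen end of the cyano group. No bond is broken outright in the drawing. The triple bond C2-N1 drops to a double bond, the double bond from C4 to the diamino carbon drops to a single bond, the bond from that carbon to one of its nitrogens rises to a double bond, and C2 stays joined to C4 throughout.

What does the starting structure offer? In `NC(N)=[C:4](O)[C:2]#[N:1]` the atoms C4, C2 and N1 stand in a chain, with C2 in the middle. C4 is also doubly bonded to the carbon that carries the two amino groups.

What comes of joining the ends of that chain? The product `NC(=[NH2+])[C@:4]1(O)[N:1]=[C-:2]1` holds C4, C2 and N1 in a ring of three atoms. As drawn, C2 carries a negative formal charge, and one nitrogen of the former diamino carbon carries a positive one. At the saddle point the reacting atoms form a ring of three atoms as well.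

How high is the climb to that saddle point? A convention comes before any number: energies are given in electronic energy at B3LYP-D3(BJ)/def2-SVP in the gas phase, unless something else is named, and a barrier is counted from the minimum at the reactant end of the path. On its own geometries the calculation gives a 56.1 kcal/mol barrier in electronic energy above the minimum at the reactant end of the path at B3LYP-D3(BJ)/def2-SVP in the gas phase.

Where does the product lie against the reactant? The calculation gives a reaction energy of 45.4 kcal/mol in electronic energy between the minima at the two ends of the path at B3LYP-D3(BJ)/def2-SVP in the gas phase.

What happens when the same functional is taken bare of its correction term? Single points give a 56.4 kcal/mol barrier in electronic energy above the minimum at the reactant end of the path at B3LYP/def2-SVP//B3LYP-D3(BJ)/def2-SVP in the gas phase. By the calculation, going from B3LYP-D3(BJ)/def2-SVP to B3LYP/def2-SVP//B3LYP-D3(BJ)/def2-SVP, in electronic energy in the gas phase, moves the barrier, counted from the minimum at the reactant end of the path, by 0.2 kcal/mol, which counts as about the same. For the product end the calculation gives a reaction energy of 45.5 kcal/mol in electronic energy between the minima at the two ends of the path at B3LYP/def2-SVP//B3LYP-D3(BJ)/def2-SVP in the gas phase.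

What does the next functional give, with its other basis set? The calculation yields a 56.1 kcal/mol barrier in electronic energy above the minimum at the reactant end of the path at M06-2X/def2-TZVP//B3LYP-D3(BJ)/def2-SVP in the gas phase. Here going from B3LYP-D3(BJ)/def2-SVP to M06-2X/def2-TZVP//B3LYP-D3(BJ)/def2-SVP, in electronic energy in the gas phase, moves the barrier, counted from the minimum at the reactant end of the path, by 0.0 kcal/mol, which counts as about the same. For the two minima the calculation gives a reaction energy of 42.0 kcal/mol in electronic energy between the minima at the two ends of the path at M06-2X/def2-TZVP//B3LYP-D3(BJ)/def2-SVP in the gas phase.

And the remaining functional, in that same basis set? The calculation gives a reaction energy of 42.2 kcal/mol in electronic energy between the minima at the two ends of the path at ωB97M-V/def2-TZVP//B3LYP-D3(BJ)/def2-SVP in the gas phase. For the saddle point it gives a 54.7 kcal/mol barrier in electronic energy above the minimum at the reactant end of the path at ωB97M-V/def2-TZVP//B3LYP-D3(BJ)/def2-SVP in the gas phase. By the calculation, going from B3LYP-D3(BJ)/def2-SVP to ωB97M-V/def2-TZVP//B3LYP-D3(BJ)/def2-SVP, in electronic energy in the gas phase, lowers the barrier, counted from the minimum at the reactant end of the path, by 1.5 kcal/mol.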